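The forecaster reasoned that the two ends of this drawing would be unlike: `CC[N:4]=[N+:7]=[N-:6].Fc1cc(F)cc([C:9]#[CH:8])c1>>CC[n:4]1[n:7][n:6][cH:8][c:9]1-c1cc(F)cc(F)c1`.

The step drawn here, read from left to right, is a 1,3-dipolar cycloaddition of an azide to an alkyne.

Partner A is `CC[N:4]=[N+:7]=[N-:6]`, which bears N4, N6 and N7, and partner B is `[CH:8]#[C:9]c1cc(F)cc(F)c1`, which bears C8 and C9.

I read the drawing before anything else. The azide has three nitrogens in a row. N4 carries the ethyl group. N7 is the middle nitrogen. N6 is the free end. The alkyne has two carbons. C9 carries the difluorophenyl ring. C8 is the terminal carbon and bears the hydrogen. Two bonds must form, N4-C9 and N6-C8. The product is a ring of five atoms, with N7 between N4 and N6. The ethyl group stays on N4 and the aryl ring stays on C9. I commit to that reading.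

Now I follow the forecaster's thought. The forecaster reasoned that the difluorophenyl ring would draw electron density out of the triple bond. It reasoned that the alkyne should then accept better from N6, mistaking N6 for the nucleophilic end, which in an azide is the substituted nitrogen, here N4. It expected N4 to be the less electrophilic end. The forecaster argued that N4-C9 would bring the ethyl and aryl substituents together. It expected a weaker electronic match at that pair. The forecaster expected N6-C8 to be the shorter and more developed forming bond. It expected N4-C9 to stay stretched.

Then the height of the climb. The forecaster reasoned that the azide would have to bend before the new bonds could form. It reasoned that the alkyne would have to distort as well. It assumed that entropy would still penalize the tight transition state. It thought the aryl group should ease the climb somewhat.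

Then the place of the saddle point on the path. The forecaster assumed that the new bonds would still be long there. It assumed that both partners would already be distorted by then. It concluded that the transition state would be central.

Now I turn to the calculation. How far apart are the reacting ends at the saddle point? I start with the ethyl-bearing nitrogen and the aryl-bearing carbon. The optimised structure has N4-C9 measuring 2.23 Å at the transition state. The forecast of 2.35 Å for N4-C9 proved 0.12 Å too long, which counts as a hit. The finished ring has N4-C9 measuring 1.37 Å at the product end of the path.

The other pair comes next. At the saddle point the structure has N6-C8 measuring 2.13 Å at the transition state. On this distance, the forecast of 2.15 Å for N6-C8 proved 0.02 Å too long, which counts as a hit. The finished ring has N6-C8 measuring 1.36 Å at the product end of the path. Side by side, N4-C9 at the transition state, 2.23 Å, is longer than N6-C8, 2.13 Å.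

How much bond is there at those distances? One convention before I go on: the charges are IAO charges and the bond orders are of Wiberg's kind, in the IAO basis, at B3LYP-D3(BJ)/def2-SVP. The forming bonds show a bond order of 0.25 for N4-C9 at the transition state and a bond order of 0.33 for N6-C8. What remains in the azide chain and the triple bond? I read a bond order of 1.47 for N4-N7, a bond order of 2.11 for N7-N6 and a bond order of 2.49 for C9-C8.

How far along is that? N4-C9 has covered 20% of the way to its product bond order. N6-C8 has covered 24% of the way to its product bond order. The two forming bonds have made 22% of their change in bond order on average. N6-C8 and N4-C9 are about equally far along at the transition state. The blind forecast that the transition state would be central does not hold: the saddle point is early.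

Where does the charge sit? On the azide I note -0.30 e on N4 at the reactant end of the path, then -0.21 e on N4 at the transition state. Its other end has -0.20 e on N6 at the reactant end of the path, then -0.16 e on N6 at the transition state. On the alkyne I note -0.03 e on C9 at the reactant end of the path, then -0.03 e on C9 at the transition state. Its terminal carbon has -0.20 e on C8 at the reactant end of the path, then -0.21 e on C8 at the transition state.

Now I need energies. The setting, unless another is named: free energy (harmonic, 1 M), ωB97M-V/def2-TZVP//B3LYP-D3(BJ)/def2-SVP, the gas phase, with a barrier measured from the complex of the two partners.

How do the orbitals of the separate partners pair? I write down the HOMO of partner A at -7.0 eV at B3LYP-D3(BJ)/def2-SVP and the LUMO of partner A at -0.7 eV at B3LYP-D3(BJ)/def2-SVP. Beside them stand the HOMO of partner B at -7.0 eV at B3LYP-D3(BJ)/def2-SVP and the LUMO of partner B at -1.5 eV at B3LYP-D3(BJ)/def2-SVP. I pair them crosswise. The gap from the HOMO of partner A to the LUMO of partner B at B3LYP-D3(BJ)/def2-SVP, 5.4 eV, is smaller than the gap from the HOMO of partner B to the LUMO of partner A at B3LYP-D3(BJ)/def2-SVP, 6.3 eV.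

What does the whole step look like? The path has a single stage. Across it the calculation gives a reaction energy of -62.1 kcal/mol in free energy (harmonic, 1 M) between the minima at the two ends of the path at ωB97M-V/def2-TZVP//B3LYP-D3(BJ)/def2-SVP in the gas phase.

How high is the climb? The saddle point stands at a barrier that comes to 24.7 kcal/mol in free energy (harmonic, 1 M) above the complex of the two partners at ωB97M-V/def2-TZVP//B3LYP-D3(BJ)/def2-SVP in the gas phase. The blind forecast of 28.0 kcal/mol for the barrier in free energy (harmonic, 1 M) above the complex of the two partners at ωB97M-V/def2-TZVP//B3LYP-D3(BJ)/def2-SVP in the gas phase proved 3.3 kcal/mol too high.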